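Look at the two molecules before anything else. The azide `C[Si](C)(C)[N:6]=[N+:5]=[N-:9]` carries a trimethylsilyl group on N6; N5 sits in the middle with the formal positive charge, and N9 is the bare terminal nitrogen with the formal negative charge. The alkene `O=[N+]([O-])[CH:4]=[CH2:8]` has its nitro group on C4, and C8 is a plain methylene end. You have two ends on each partner, and each end of the azide must find a carbon.

How many ways can they meet? Two. On the substituted carbon at substituted nitrogen path, N6-C4 forms and N9-C8 forms, giving `C[Si](C)(C)[N:6]1[N:5]=[N:9][CH2:8][C@@H:4]1[N+](=O)[O-]`. On the substituted carbon at terminal nitrogen path, N6-C8 forms and N9-C4 forms, giving `C[Si](C)(C)N1C[C@@H]([N+](=O)[O-])N=N1`. On either path the alkene's double bond drops to a single bond, as does the azide's N6-N5 double bond, and the product is a five-membered ring as drawn. The only thing that differs is which nitrogen ends up next to the carbon that bears the nitro group.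

What would you say from the drawings alone? A forecaster who saw only the structures reasoned that the filled orbital of the azide should act on the empty orbital of the alkene. It reasoned that the filled orbital should weigh on the terminal nitrogen (a mistake, since in an azide it weighs more on the substituted nitrogen) and that the empty one should weigh on the methylene end. Going on from that premise, the forecaster argued that joining the terminal nitrogen to the methylene end would leave the nitro-bearing carbon beside the silyl-bearing nitrogen. It thought that negative charge building on that carbon would be spread onto the nitro group. On the rival path, the forecaster reasoned, the charge would build on the methylene carbon with nothing there to take it up. The forecaster judged that the closeness of the nitro-bearing carbon to the silyl group would pull the other way, and that the long bonds to silicon should keep this pull from deciding the matter. The forecaster expected that the substituted carbon at substituted nitrogen path would have the lower barrier.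

Before any energy, the convention: the level is ωB97M-V/def2-TZVP//B3LYP-D3(BJ)/def2-SVP in the gas phase and the energies are given in electronic energy, unless something else is named; a barrier is counted from the separated molecules. On the barriers, the blind forecast that the substituted carbon at substituted nitrogen path would have the lower barrier does not hold: the barrier in electronic energy above the separated molecules at ωB97M-V/def2-TZVP//B3LYP-D3(BJ)/def2-SVP in the gas phase on the substituted carbon at terminal nitrogen path, 16.3 kcal/mol, and that on the substituted carbon at substituted nitrogen path, 17.2 kcal/mol, are about the same.

Now follow each path to its saddle point. In both, the reacting atoms form a ring of five atoms. Where do the new bonds stand on the path that joins the two substituted ends? There N9-C8 at the transition state of the substituted carbon at substituted nitrogen path, 1.98 Å, is shorter than N6-C4, 2.10 Å, and the transition state of the substituted carbon at substituted nitrogen path is central. And on the other path? In its optimised structure N9-C4 at the transition state of the substituted carbon at terminal nitrogen path, 2.21 Å, is longer than N6-C8, 1.97 Å, and the transition state of the substituted carbon at terminal nitrogen path is early.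

How do the two products compare in energy? According to the calculation, the reaction energy in electronic energy between the separate, relaxed molecules of the two sides at ωB97M-V/def2-TZVP//B3LYP-D3(BJ)/def2-SVP in the gas phase on the substituted carbon at terminal nitrogen path, -24.1 kcal/mol, is higher than that on the substituted carbon at substituted nitrogen path, -29.1 kcal/mol.

Next, the charges on the two azide ends, with a word on what they mean: bond orders are Wiberg bond orders in the IAO basis and charges are IAO charges, at B3LYP-D3(BJ)/def2-SVP. For the silyl-bearing nitrogen, the charge on N6 at the transition state of the substituted carbon at terminal nitrogen path, -0.40 e, and that at the transition state of the substituted carbon at substituted nitrogen path, -0.40 e, are about the same. For the terminal nitrogen, the charge on N9 at the transition state of the substituted carbon at substituted nitrogen path, -0.18 e, is more negative than that at the transition state of the substituted carbon at terminal nitrogen path, -0.15 e.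

The two barriers can be set side by side a second time. The barrier in electronic energy above the separated molecules at B3LYP-D3(BJ)/def2-SVP in the gas phase on the substituted carbon at terminal nitrogen path, 11.0 kcal/mol, and that on the substituted carbon at substituted nitrogen path, 10.1 kcal/mol, are about the same.

Back to the fork itself, then. How wide is the gap? In the calculation the barrier in electronic energy above the separated molecules at ωB97M-V/def2-TZVP//B3LYP-D3(BJ)/def2-SVP in the gas phase of the substituted carbon at substituted nitrogen path and that of the substituted carbon at terminal nitrogen path lie 0.9 kcal/mol apart, which counts as about the same. As for a verdict between them, the substituted carbon at terminal nitrogen path and the substituted carbon at substituted nitrogen path lie too close to name a winner.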